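The bonds that have to be made and broken are read between the labelled atoms of `c1ccc([C:3]2=[CH:7][C:10](=[O:5])[C:1](=[O:4])[O:6]2)c(C2CC2)c1>>c1ccc([C:3]([CH:7]=[C:10]=[O:5])=[O:6])c(C2CC2)c1.[C-:1]#[O+:4]`. The step drawn here, read from left to right, is a loss of carbon monoxide from a furan-2,3-dione to an alpha-oxoketene.

The reactant `c1ccc([C:3]2=[CH:7][C:10](=[O:5])[C:1](=[O:4])[O:6]2)c(C2CC2)c1` contains a five-membered ring of C3, C7, C10, C1 and O6. C1 and C10 are adjacent carbonyl carbons: C1 bears the exocyclic oxygen O4 and is bonded to the ring oxygen O6, and C10 bears the exocyclic oxygen O5. C3 and C7 are joined by the carbon-carbon double bond of the ring. C7 carries one hydrogen and no other substituent. C3 is bonded to O6 and carries a benzene ring, which has a cyclopropyl group at the position next to the point of attachment. The cyclopropyl group stands outside the labelled atoms, and none of its bonds is among those that change.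

Two bonds break: O6-C1 and C1-C10. Both belong to C1, which leaves with O4 as `[C-:1]#[O+:4]`. No bond forms between atoms that are unconnected in the reactant. O6-C3 rises to a double bond, C7-C3 drops to a single bond, and C10-C7 rises to a double bond. C1-O4 becomes the triple bond of carbon monoxide. The organic product `[O:5]=[C:10]=[CH:7][C:3](=[O:6])c1ccccc1C1CC1` is an open chain: C3 is a ketone carbon bearing O6 and the substituted benzene ring, and C7, with its hydrogen, links C3 to C10, which has double bonds to C7 and O5.

Gas phase, electronic energies, barriers from the reactant at its lowest located minimum; the geometries come from B3LYP-D3(BJ)/def2-SVP. 29.9 kcal/mol at M06-2X/def2-TZVP, 28.8 kcal/mol at ωB97M-V/def2-TZVP: this step's barrier moves by -1.1 kcal/mol between the two. That move has a median of -1.0 kcal/mol in its class (219 steps computed alike) and runs from -1.5 kcal/mol to -0.4 kcal/mol in eight of ten: this step lies inside that span. For a next step of this class computed alike: add the class's median to the barrier at M06-2X/def2-TZVP and allow for 0.6 kcal/mol: so near the sum came to the barrier at ωB97M-V/def2-TZVP in eight of ten or more of these steps. On this step itself 29.9 kcal/mol with the median added gives 28.9 kcal/mol, 0.1 kcal/mol from the 28.8 kcal/mol at ωB97M-V/def2-TZVP: within that allowance.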